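`C/[CH:5]=[CH:1]/[CH:3]=[CH:8]/Cl.N#C[C:6]#[CH:7]>>C[C@@H:5]1[CH:1]=[CH:3][C@H:8](Cl)[C:6](C#N)=[CH:7]1`

`CO/[CH:8]=[CH:3]/[CH:1]=[CH:5]/C.N#C[C:6]#[CH:7]>>CO[C@@H:8]1[CH:3]=[CH:1][C@H:5](C)[CH:7]=[C:6]1C#N`

Each of the two reactions drawn here, read from left to right, is a Diels-Alder reaction with an alkyne as the dienophile.

Common to the chloro member and the methoxy member is the dienophile, cyanoacetylene, with its cyano group on C6 and a hydrogen on C7. Also common is the four-carbon diene unit C5, C1, C3, C8, with a methyl group on C5 at one end. Two bonds form in each reaction, and they are the same two: C5-C7 and C8-C6. No bond breaks. The bonds between the reacting atoms change in kind: C5-C1 and C3-C8 each drop to a single bond, C1-C3 rises to a double bond, and the C7-C6 triple bond becomes a double bond. The one group that is changed sits on C8, at the other end of the diene: a chlorine atom in the chloro member, a methoxy group in the methoxy member. C8 gains a bond in the reaction, and the changed group stands directly on it. Each product is a six-membered ring of C5, C1, C3, C8, C6 and C7, with C1-C3 and C7-C6 as its two double bonds. The methyl group stays on C5 and the cyano group on C6, and C5 and C8 are stereocentres as drawn.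

At 1.0 kcal/mol or less a gap counts as too close to call; all barriers here are electronic energies from one level, B3LYP-D3(BJ)/def2-SVP; the energies in both media rest on the geometries optimised in the gas phase; for either member a barrier is the height above the separated molecules. The chloro member comes to a barrier of 13.1 kcal/mol in the gas phase, the methoxy member to one of 9.3 kcal/mol; the methoxy member's is the lower by 3.8 kcal/mol. In a conductor-like polarizable continuum model of acetonitrile the barrier is 11.9 kcal/mol for the chloro member and 8.5 kcal/mol for the methoxy member; the gap is 3.4 kcal/mol, and the lower barrier is the methoxy member's. The change from the gas phase to the conductor-like model of acetonitrile moves the chloro member's barrier by -1.2 kcal/mol and the methoxy member's by -0.8 kcal/mol; the gap, the methoxy member's barrier less the chloro member's, goes from -3.8 kcal/mol to -3.4 kcal/mol: a move of 0.4 kcal/mol. With 61 pairs of 81 reactions of this class counted, by size, the median move is 1.3 kcal/mol for a barrier and 0.5 kcal/mol for a gap, and eight gaps of ten move by 0.9 kcal/mol or less; among the 39 pairs with a called gap in the gas phase the order is the same in the conductor-like model of acetonitrile for 37, the other way round for none and too close to call for 2; this pair is among those counted. As for a further pair of this class, what the gap is in the gas phase serves as the estimate in the conductor-like model of acetonitrile, and 0.9 kcal/mol is what eight of ten keep within; a single barrier is another matter: its median move, 1.3 kcal/mol, is at least twice the gap's, 0.5 kcal/mol; how true the continuum model is lies outside these numbers. Worked on this pair: a move of 0.4 kcal/mol, within the 0.9 kcal/mol that eight of ten keep; and the order stands: the lower barrier is the methoxy member's in the gas phase and in the conductor-like model of acetonitrile.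

How often such an estimate holds was counted on some computed cases of the class; for further cases it may hold less often.

With the geometries unchanged, a better level, ωB97M-V/def2-TZVP, gives gas-phase barriers of 20.3 kcal/mol for the chloro member and 16.7 kcal/mol for the methoxy member.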